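On the imine `CC/[CH:2]=[N:5]/C`, the reacting carbon C2 bears an ethyl group and a hydrogen, and the reacting nitrogen N5 bears a methyl group. On the diene `[CH2:7]=[CH:6][C:4](=[CH2:3])F`, the terminus C3 is a methylene end attached to C4, and C4 carries the group that varies, here fluorine. The other terminus, C7, is also a methylene end, and it is joined to C6, which bears only a hydrogen. C4 therefore stands directly beside C3 and is separated from C7 by C6.

The reaction as drawn for the fluoro member is `F[C:4]([CH:6]=[CH2:7])=[CH2:3].CC/[CH:2]=[N:5]/C>>CC[C@H:2]1[CH2:3][C:4](F)=[CH:6][CH2:7][N:5]1C`. In all six members two bonds form, C3-C2 and C7-N5, and they close a ring of six atoms: C2, C3, C4, C6, C7 and N5. Within that ring C2-N5 drops to a single bond, C3-C4 drops to a single bond, C6-C7 drops to a single bond, and C4-C6 rises to a double bond. C4 is in neither of the two new bonds.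

The members differ only in what C4 carries. Three have a halogen bonded directly to C4: the fluoro member, the chloro member `[CH2:7]=[CH:6][C:4](=[CH2:3])Cl` and the bromo member `[CH2:7]=[CH:6][C:4](=[CH2:3])Br`. The methoxy member `[CH2:7]=[CH:6][C:4](=[CH2:3])OC` joins its group to C4 through an oxygen atom. The methyl member `C=CC(=C)C` and the formyl member `C=CC(=C)C=O` both join theirs through carbon, and in the formyl group that carbon carries a double bond to oxygen. The imine partner stays the same throughout.

What barrier order might one reach from these drawings alone? The forecaster reasoned that the imine carbon C2 would act as the electrophilic end, and that the barrier would depend mainly on how electron-rich the diene would be at C3. It reasoned that a donor on C4 would lower the barrier and that an acceptor would raise it. The forecaster judged that the methoxy group would give the lowest barrier through its oxygen lone pair. The methyl group should come next as a weak donor. The forecaster thought that the fluoro member would sit just above methyl, with fluorine the best pi donor of the halogens. Chloro should come next, and bromo should stand above it on account of weaker donation and greater size. The forecaster expected that the formyl group would pull density out of the diene and would give the highest barrier of the set.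

The question for the calculation is how high these barriers stand. From here on, energies are given in electronic energy at ωB97M-V/def2-TZVP//B3LYP-D3(BJ)/def2-SVP in the gas phase and a barrier is counted from the separated molecules, unless something else is named. Each member's transition state is the endo one; the exo paths are not compared here. The blind forecast that the barriers would rise in the order the methoxy member, the methyl member, the fluoro member, the chloro member, the bromo member and the formyl member does not hold: in rising order of the barrier in electronic energy above the separated molecules at ωB97M-V/def2-TZVP//B3LYP-D3(BJ)/def2-SVP in the gas phase: the formyl member, 24.2 kcal/mol; the bromo member, 25.3 kcal/mol, and the chloro member, 25.5 kcal/mol, and the fluoro member, 25.9 kcal/mol, about the same; the methyl member, 27.5 kcal/mol, and the methoxy member, 27.8 kcal/mol, about the same. Overall the series covers a range of 3.6 kcal/mol between the lowest and the highest value of the barrier in electronic energy above the separated molecules at ωB97M-V/def2-TZVP//B3LYP-D3(BJ)/def2-SVP in the gas phase in the series.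

What else shifts from one member to the next? The energy of the finished step is one candidate. From separated molecules to ring, the members line up in rising order of the reaction energy in electronic energy between the separate, relaxed molecules of the two sides at ωB97M-V/def2-TZVP//B3LYP-D3(BJ)/def2-SVP in the gas phase: the formyl member, -36.7 kcal/mol; the bromo member, -34.0 kcal/mol, and the chloro member, -33.7 kcal/mol, about the same; the fluoro member, -32.6 kcal/mol, and the methoxy member, -32.5 kcal/mol, and the methyl member, -32.3 kcal/mol, about the same. Does the reaction energy go along with the barrier here?

Among the six members, in every pair that differs in both, the lower barrier in electronic energy above the separated molecules at ωB97M-V/def2-TZVP//B3LYP-D3(BJ)/def2-SVP in the gas phase goes with the lower reaction energy between the separate, relaxed molecules of the two sides; in two further pairs the barrier differs though the reaction energy does not.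

Now the nitrogen end of the ring. The optimised structures place the members in rising order of the length of C7-N5 at the transition state: the bromo member, 2.02 Å, and the chloro member, 2.03 Å, and the fluoro member, 2.03 Å, and the methyl member, 2.05 Å, about the same; the formyl member, 2.10 Å, and the methoxy member, 2.12 Å, about the same. Does this distance go along with the barrier?

Among the six members, in four of the seven pairs that differ in both, the lower barrier in electronic energy above the separated molecules at ωB97M-V/def2-TZVP//B3LYP-D3(BJ)/def2-SVP in the gas phase goes with the longer C7-N5 distance at the transition state, in the other three with the shorter: the two do not go one way together; in four further pairs the barrier differs though that distance does not.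

Two further views of these structures remain, one by bond order and one by charge. By bond order is meant the Wiberg bond order in the IAO basis, by charge the IAO charge, at B3LYP-D3(BJ)/def2-SVP.

Bond by bond, C3-C2 has covered 37% of the way to its product bond order at the transition state of the fluoro member, and C7-N5 has covered 43% of the way to its product bond order. The transition state of the fluoro member is central. Turning to the methyl group, C3-C2 has covered 38% of the way to its product bond order at the transition state of the methyl member, and C7-N5 has covered 42% of the way to its product bond order. C7-N5 and C3-C2 are about equally far along at the transition state of the methyl member, and the transition state of the methyl member is central. The two heavier halogens come next: the transition state of the chloro member is early, and the transition state of the bromo member is early. With the formyl group on C4, C3-C2 has covered 37% of the way to its product bond order at the transition state of the formyl member, and C7-N5 has covered 39% of the way to its product bond order. At the transition state of the formyl member, C7-N5 and C3-C2 are about equally far along, and the transition state of the formyl member is early. For the methoxy group, C3-C2 has covered 38% of the way to its product bond order at the transition state of the methoxy member, and C7-N5 has covered 37% of the way to its product bond order. At the transition state of the methoxy member, C3-C2 and C7-N5 are about equally far along, and the transition state of the methoxy member is early.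

The remaining view is the charge on the terminus beside the varied group. The calculation assigns C3 with a charge of -0.36 e at the transition state of the fluoro member, C3 with a charge of -0.32 e at the transition state of the methyl member and C3 with a charge of -0.33 e at the transition state of the chloro member. The other three members have C3 with a charge of -0.33 e at the transition state of the bromo member, C3 with a charge of -0.28 e at the transition state of the formyl member and C3 with a charge of -0.35 e at the transition state of the methoxy member.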